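`CC[C:2](C)=[N+:6]=[N-:5].O=[N+]([O-])[CH:8]=[CH2:1]`

Which of C2-C8, N5-C1, C2-N6 and C8-C1 have to be made, and which have to drop to a single bond, in `CC[C:2](C)=[N+:6]=[N-:5].O=[N+]([O-])[CH:8]=[CH2:1]>>CC[C@:2]1(C)[N:6]=[N:5][CH2:1][C@@H:8]1[N+](=O)[O-]`?

As drawn, from left to right, this step is a 1,3-dipolar cycloaddition of a diazo compound to an alkene.

What are the two molecules on the left? The first is the diazo compound `CC[C:2](C)=[N+:6]=[N-:5]`. Its C2 carries a methyl group and an ethyl group and is doubly bonded to N6. N6 bears a formal positive charge and is doubly bonded to N5, which bears a formal negative charge. The second is the alkene `[CH2:1]=[CH:8][N+](=O)[O-]`, with C8 doubly bonded to C1. C8 carries a nitro group and one hydrogen, and C1 is a methylene end.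

What stands on the right? One molecule, `CC[C@:2]1(C)[N:6]=[N:5][CH2:1][C@@H:8]1[N+](=O)[O-]`, a five-membered ring that runs from C2 through N6, N5, C1 and C8 and back to C2. The ring holds a nitrogen-nitrogen double bond, its two nitrogens bear no formal charge, and the product is drawn with a defined configuration at C2 and at C8.

Which bonds are new, and which are gone? No pair of atoms joined on the left comes apart on the right. Two bonds form, C2-C8 and N5-C1. C2-N6 drops to a single bond, and C8-C1 drops to a single bond.

The comparison is of electronic energies in the gas phase; the two levels differ in how the energy is computed, not in the structures: the geometries are those of B3LYP-D3(BJ)/def2-SVP; by reaction energy is meant the difference between the separate, relaxed molecules of the two sides.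

This step's reaction energy is -37.9 kcal/mol at B3LYP-D3(BJ)/def2-SVP and -44.0 kcal/mol at ωB97M-V/def2-TZVP: the reaction energy shifts by -6.1 kcal/mol.

For this class (719 counted steps), the median shift is -5.9 kcal/mol, with eight of ten between -7.4 kcal/mol and -4.4 kcal/mol; this step, one of those counted, lies inside that span.

Given a further step of the class, take 5.9 kcal/mol off its reaction energy at B3LYP-D3(BJ)/def2-SVP to estimate the one at ωB97M-V/def2-TZVP; 1.5 kcal/mol is the margin, that span's farthest reach from its median; the margin is on the shift between the two levels alone, not on how accurate either level is.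

This step by the rule: -37.9 kcal/mol less 5.9 kcal/mol comes to -43.8 kcal/mol; the value computed at ωB97M-V/def2-TZVP is -44.0 kcal/mol; the difference, 0.2 kcal/mol, is inside the margin.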